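Which bonds have to be made and which broken when `F[C:5][F:3].FC(F)(F)OC[C:8]#[CH:6]>>FC(F)(F)OC[C:8]1=[CH:6][C@:5]1(F)[F:3]` is read from left to right, and what is each molecule on the two sides?

The step drawn here, read from left to right, is an addition of a singlet carbene to an alkyne (a cyclopropene forms).

Two bonds have to be made, C5-C6 and C5-C8, and both of them end at the same carbon, C5. No bond breaks in the step as it is drawn. On the left stand two molecules. The smaller one, `F[C:5][F:3]`, is difluorocarbene: its carbon is C5, which holds two fluorines, F3 being one of them, and carries no other substituent. The other, `[CH:6]#[C:8]COC(F)(F)F`, is a terminal alkyne with an ether in its side chain. C6 is the alkyne end and bears one hydrogen. C8 is the inner alkyne carbon and bears a methylene group, whose oxygen leads on to a trifluoromethyl group. A triple bond joins C6 and C8. On the right stands one molecule, `FC(F)(F)OC[C:8]1=[CH:6][C:5]1(F)[F:3]`, a cyclopropene. Its three-membered ring consists of C5, C6 and C8. Within that ring, C6-C8 is a double bond, and C5 is the saturated ring atom.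

The geometries, the harmonic frequencies and the energies all come from one level, B3LYP-D3(BJ)/def2-SVP in the gas phase; the class is one in which two molecules become one; for both reaction energies the reactant side's energy is taken off the product side's: a difference between the separate, relaxed molecules of the two sides; 298.15 K, every species an ideal gas at 1 atm. This step's reaction energy: -57.4 kcal/mol in electronic energy, -41.8 kcal/mol in free energy; the correction is +15.6 kcal/mol. The entropy term alone comes to +12.8 kcal/mol: the product is one molecule where two moved and turned freely, and that motion is now vibration; zero-point energy and thermal enthalpy make up the other +2.8 kcal/mol of the correction. Leaving the class aside and counting all 22,021 computed steps in which two molecules become one, none larger than 28 non-hydrogen atoms, the median correction is +18.1 kcal/mol, four in five from +16.1 kcal/mol to +19.7 kcal/mol; without a class to go by, the estimate is the electronic reaction energy plus 18.1 kcal/mol, give or take 2.0 kcal/mol. The margin is too narrow for some kinds of joining, though, whose correction is only about 15 kcal/mol. In this class by itself 239 steps are counted: a median correction of +16.0 kcal/mol, with four in five from +15.2 kcal/mol to +16.9 kcal/mol; this step's own correction lies inside that range. Knowing the class sharpens the estimate: add 16.0 kcal/mol to the electronic reaction energy of a further step to reach the one in free energy, margin 0.9 kcal/mol, as far as that range reaches from the median; the margins told here describe the correction's spread, not the reaction energy's accuracy. Here the rule by the count of molecules yields -39.3 kcal/mol and the calculation -41.8 kcal/mol: a gap of 2.5 kcal/mol, outside that rule's margin of 2.0 kcal/mol. The class's rule, worked likewise: -57.4 kcal/mol plus 16.0 kcal/mol gives -41.4 kcal/mol, 0.4 kcal/mol from the computed -41.8 kcal/mol, inside the class's margin of 0.9 kcal/mol; here the class's rule comes nearer. This step's electronic reaction energy is better taken from ωB97M-V/def2-TZVP, which on the same geometries gives -51.0 kcal/mol.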